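`CCC(C)(C)[C:5]#[CH:6].C[BH:2]C`

C5-B2 has to form, C6-H2 has to form and B2-H2 has to break in `CCC(C)(C)[C:5]#[CH:6].C[BH:2]C>>CCC(C)(C)[C:5](=[CH2:6])[B:2](C)C`.

The step drawn here, read from left to right, is a hydroboration of an alkyne by a free monomeric borane, boron and hydrogen adding to one side over four centres.

What are the two molecules on the left? One is a terminal alkyne. C5 and C6 share the triple bond, C6 carries one hydrogen, and C5 is joined to a carbon that bears two methyl groups and an ethyl group. The other is dimethylborane, in which B2 carries two methyl groups and H2.

Which bonds are new on the right, and which are gone? C5-B2 forms and C6-H2 forms. B2-H2 is lost, as H2 passes from B2 to C6. C5-C6, triple on the left, is a double bond on the right.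

What stands at each reacting atom in the product? The two molecules have become one alkenylborane. C6 is a methylene end with two hydrogens, the former H2 among them. C5 carries B2 and the carbon with the two methyl groups and the ethyl group. B2 has three carbon neighbours: C5 and two methyl carbons.

Reaction energies are differences between the separate, relaxed molecules of the two sides; only the level of the energy changes: the geometries are those of B3LYP-D3(BJ)/def2-SVP; electronic energies in the gas phase are used throughout.

This step's reaction energy is -43.1 kcal/mol at M06-2X/def2-TZVP and -44.7 kcal/mol at ωB97M-V/def2-TZVP; the shift is -1.6 kcal/mol.

Among the 104 steps counted for this class, the same change of level shifts the reaction energy by -1.9 kcal/mol in the median, by -2.3 kcal/mol to -1.4 kcal/mol in eight of ten; this step, one of those counted, lies inside that span.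

As to a further step of the class, its reaction energy at M06-2X/def2-TZVP less 1.9 kcal/mol stands for the one at ωB97M-V/def2-TZVP, usually to within 0.5 kcal/mol, that span's farthest reach from its median; the margin tells how well the one level can stand in for the other in this class, not how accurate either is.

Worked on this step, -43.1 kcal/mol less 1.9 kcal/mol makes -45.0 kcal/mol, against -44.7 kcal/mol at ωB97M-V/def2-TZVP; 0.3 kcal/mol apart, inside the margin.

How often such an estimate holds was counted on some computed cases of the class; for further cases it may hold less often.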